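Groups first, straight off the drawing: `C[N-:6][N+:8]#[C:3]C(F)(F)F.C[Si](C)(C)C[C:1]#[CH:4]>>C[Si](C)(C)C[c:1]1[n:6](C)[n:8][c:3](C(F)(F)F)[cH:4]1`. On one side stands `C[N-:6][N+:8]#[C:3]C(F)(F)F`. N6 carries a methyl group and the formal negative charge. Its neighbour N8 carries the formal positive charge and a triple bond to C3, and C3 bears the trifluoromethyl group. On the other side stands `[CH:4]#[C:1]C[Si](C)(C)C`. Its triple bond joins C1 and C4. C4 is the terminal carbon, with one hydrogen. C1 carries a methylene group, and that methylene group sits on a silicon atom with three methyl groups.

The step drawn here, read from left to right, is a 1,3-dipolar cycloaddition of a nitrile imine to an alkyne.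

Two bonds form as drawn: C3-C4 joins the carbon with the trifluoromethyl group to the terminal carbon, and N6-C1 joins the methylated nitrogen to the carbon with the methylene group. The drawn product has a ring of five atoms. Going round it: C1, N6, N8, C3, C4. Every substituent stays on its atom: methyl on N6, trifluoromethyl on C3, hydrogen on C4, the methylene group on C1. N8 is the one ring atom with no substituent. N6 and C1 are neighbours in the ring, so the methyl group and the methylene group stand on adjacent ring atoms. C3-N8 and C4-C1 are triple on the left of the drawing and ring bonds on the right.

Conventions for everything below. Unless something else is named, barriers are counted from the complex of the two partners and given in electronic energy, in the gas phase, at B3LYP-D3(BJ)/def2-SVP. Bond orders are Wiberg bond orders in the IAO basis.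

Where does the transition state lie? The transition state is reached at 11% of the stretch of the path in which the bonds change. How high does it stand? The calculation gives an 8.7 kcal/mol barrier above the complex of the two partners, in electronic energy at B3LYP-D3(BJ)/def2-SVP in the gas phase. Beside that comes a 12.6 kcal/mol barrier above the complex of the two partners, in electronic energy at ωB97M-V/def2-TZVP//B3LYP-D3(BJ)/def2-SVP in the gas phase.

The atoms to look at there are C3 and C4, then N6 and C1. At 11% of the stretch of the path in which the bonds change, the electronic energy at B3LYP-D3(BJ)/def2-SVP in the gas phase is 8.7 kcal/mol above the complex of the two partners, with C3-C4 at 2.06 Å (bond order 0.32), N6-C1 at 3.10 Å (0.09).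

How far have the two forming bonds come at the transition state? The two forming bonds have made 16% of their change in bond order at the transition state, on average: by that measure (under 40% early, over 60% late) it is early; where it lies on the way, in per cent of the stretch, is another measure. Which of the two is further along there? At the transition state, C3-C4 is further along than N6-C1.

Do C3-C4 and N6-C1 change together or one after the other? Along the path N6-C1 lags behind C3-C4. C3-C4 reaches half of its change at 20% of the stretch of the path in which the bonds change, and N6-C1 reaches half of its change at 74% of that stretch. The path runs in two stages through a single transition state, with no minimum between them.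

Now C3-C4 and N6-C1 once more. At 100% of the stretch of the path in which the bonds change, the electronic energy at B3LYP-D3(BJ)/def2-SVP in the gas phase is 76.7 kcal/mol below the complex of the two partners, with C3-C4 at 1.41 Å (bond order 1.28), N6-C1 at 1.48 Å (1.16).

The point at 100% of that stretch is not the path's end: its energy stands 32.6 kcal/mol above the minimum at the product end of the path. Next comes a reaction energy that comes to -109.3 kcal/mol between the minima at the two ends of the path, in electronic energy at B3LYP-D3(BJ)/def2-SVP in the gas phase.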